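How high is the barrier in this step, and what has to be known before that number means anything? The reaction as drawn is `c1(c(cccc1)[C@@H](O)[C:7](=[CH2:2])C(c1ccc(cc1)OC)=O)F.C[C:5](C)C>>c1(ccccc1[C@H]([C:7](C(=O)c1ccc(cc1)OC)[CH2:2][C:5](C)(C)C)O)F`. As drawn, the step is an addition of a carbon radical at the methylene carbon of an alkene that bears a carbonyl group.

Compare the two sides. One new bond appears: C2-C5 forms, between the methylene carbon C2 of the substrate and C5, the central carbon of the tert-butyl radical, which carries three methyl groups. No bond is drawn as breaking. C2-C7, the double bond of the substrate, becomes a single bond in the product, and C7 is drawn there as the radical carbon. What sits on the reacting atoms? C2 bears two hydrogens. C7 bears the ketone carbonyl, whose other side holds a methoxyphenyl ring, and a carbon with a hydroxyl group and a fluorophenyl ring.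

How far apart are the two carbons of the new bond at the saddle point? The calculation places C2-C5 at 2.36 Å at the saddle, against C2-C5 at 1.56 Å at the path's end. And how long is the double bond of the substrate in each structure? The optimised geometries have C2-C7 at 1.33 Å at the start of the path, then C2-C7 at 1.35 Å in the transition structure, then C2-C7 at 1.49 Å in the path's last minimum.

Now the energies can be asked for. For these, gas-phase free energy (298 K, 1 atm, low modes after Grimme) is meant, measured from the complex of the two partners. A neural network potential named OrbMol v2 provided both geometries and energies. How high is the climb? The two partners face a 3.2 kcal/mol barrier. And where does the step finish? The calculation puts it at a -21.6 kcal/mol reaction energy from one end of the path to the other. Only one starting conformer and arrangement of the partners was followed. The potential stands in for ωB97M-V/def2-TZVPD.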